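The drawing: `Cl/[CH:3]=[CH:6]/[CH2:4][SiH3:9]>>Cl[C@@H:3]([SiH3:9])[CH:6]=[CH2:4]`. On the left, C4 is a methylene carbon carrying a silyl group, Si9 with its three hydrogens, and C4 is bonded to C6. C6 has one hydrogen and a double bond to C3. C3 has one hydrogen and the chlorine, and the double bond is drawn E. The three carbons form an open chain with C6 in the middle, silicon at the C4 end and chlorine at the C3 end. In this step the silyl group travels from one end of the chain to the other: Si9-C4 breaks and Si9-C3 forms. C6-C3 drops to a single bond, and C4-C6 rises to a double bond. What is new on the right: C3 bears silicon beside its chlorine and hydrogen, and C4 is now the methylene end of the new double bond. A card (a summary in numbers, counted over reactions of one class) of this reaction's class rests on 33 reactions that we have computed ourselves; each is, as drawn, a 1,3-silyl shift of an allylsilane; without exception they start from an (E)- or (Z)-3-substituted allylsilane with three hydrogens on silicon, an (E)-3-substituted allyldimethylsilane, or an (E)-crotylsilane with two hydrogens and an aryl or tert-butyl group on silicon. The level is ωB97M-V/def2-TZVP//B3LYP-D3(BJ)/def2-SVP in the gas phase, the energies are electronic, and a barrier counts from the minimum at the reactant end of the path. The card's barriers: median 47.1 kcal/mol; eight in ten from 45.4 kcal/mol to 49.9 kcal/mol. The card checks itself: one member is left out and estimated by the median of the rest, and so each in turn; the mean miss is 1.8 kcal/mol, and 76% of the members are met within two kcal/mol. Left out in its turn, this reaction is given 47.0 kcal/mol. For this reaction the calculation gives a barrier of 49.9 kcal/mol. Of the card's barriers eight in ten fill a range, and this one lies at its upper edge, within 0.1 kcal/mol of that end. The estimate missed by 2.9 kcal/mol, too low; that is larger than the card's mean error of 1.8 kcal/mol. At the saddle point, the card has Si9-C3 between 2.29 Å and 2.40 Å in eight of ten reactions and estimates 2.36 Å; calculated: 2.31 Å; the card has Si9-C4 between 2.33 Å and 2.49 Å in eight of ten reactions and estimates 2.39 Å; calculated: 2.36 Å.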